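In `C[S@@+:8]([CH2-:4])[CH2:3][CH2:7]CC#N>>C[S:8][CH3:4].N#CC[CH:7]=[CH2:3]`, the bond H7-C4 has to be made, and the bonds H7-C7 and C3-S8 have to be broken.

As drawn, from left to right, this step is an alpha',beta elimination of a free sulfonium ylide over five centres, the ylide carbon taking the beta hydrogen, giving an alkene and a sulfide.

What is the molecule on the left? It is `[CH2-:4][S@+:8](C)[CH2:3][CH2:7]CC#N`, a sulfonium ylide with a formal positive charge on S8 and a formal negative charge on C4, the carbon of a methylene end. S8 is drawn as a stereocentre.

What sits at the other reacting atoms? C3 is a methylene carbon between S8 and C7. C7 carries H7 and a cyanomethyl arm.

What stands on the right? Two neutral molecules stand there. The first is `C[S:8][CH3:4]`, dimethyl sulfide, in which C4 is a methyl carbon holding the former H7 and S8 is a neutral sulfur with two carbon neighbours. The second is `[CH2:3]=[CH:7]CC#N`, allyl cyanide, in which C7-C3 rises to a double bond, with C3 as the terminal methylene carbon.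

The class is one in which one molecule becomes two; the geometries, the harmonic frequencies and the energies all come from one level, B3LYP-D3(BJ)/def2-SVP in the gas phase; for both reaction energies the reactant side's energy is taken off the product side's: a difference between the separate, relaxed molecules of the two sides; free energies are for ideal gases at 298.15 K, each species at 1 atm.

The correction of this step is -12.8 kcal/mol: its reaction energy is -28.6 kcal/mol in electronic energy and -41.4 kcal/mol in free energy.

-11.7 kcal/mol is the entropy term by itself: splitting one molecule into two trades vibration for translation and rotation; the rest of the correction, -1.1 kcal/mol, is zero-point energy and thermal enthalpy.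

Over all 8,144 computed steps in which one molecule becomes two, whatever their class, none larger than 24 non-hydrogen atoms, the correction has a median of -15.1 kcal/mol, and four in five lie between -17.1 kcal/mol and -13.3 kcal/mol; for a step whose class is not counted, that gives: electronic reaction energy less 15.1 kcal/mol, margin 2.0 kcal/mol. That margin comes from the steps counted, most of which lose a small molecule, and does not hold for every class: many steps that split a molecule take off about 18 kcal/mol.

Set apart as this class, 50 counted steps show a median correction of -12.9 kcal/mol, with -13.6 kcal/mol to -11.8 kcal/mol for four in five; the step told here stands inside that range.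

For a further step of the class: take 12.9 kcal/mol off its electronic reaction energy to obtain the one in free energy; margin 1.1 kcal/mol, that range's farthest reach from its median; what the margin covers is the correction's spread, not the error of a reaction energy.

Worked on this step, the rule by the count of molecules gives -43.7 kcal/mol; computed: -41.4 kcal/mol; 2.3 kcal/mol apart, outside the count's margin of 2.0 kcal/mol.

The class's rule yields -28.6 kcal/mol less 12.9 kcal/mol, that is -41.5 kcal/mol, and leaves 0.1 kcal/mol to the computed -41.4 kcal/mol: inside the class's margin of 1.1 kcal/mol; of the two the class's rule lands nearer.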